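What would a first look at `[H]/N=[C:9]([C:4](N)=O)\[CH:5]=[CH:1]/C>>C[CH:1]([C:4](N)=O)[CH:5]=[C:9]=N` take in? The forecaster reasoned that this would be a shift of the carbamoyl group across a three-carbon bridge. The drawn structures give the bare facts. C4 carries the amide group, and it is bonded to C9 in the reactant and to C1 in the product. C4-C9 breaks and C4-C1 forms, and at the transition state the reacting atoms C1, C4, C5 and C9 form a ring of four atoms.

What has to be known before anything can be said of that transition state? The forecaster pictured C4 partly bonded to C1 and C9 at once. The next question was which end of the path should lie higher. The forecaster judged the conjugated azadiene to be a well-stabilized arrangement. It expected the product to be less stabilized, with C5, C9 and the nitrogen held in a cumulated ketenimine unit. The forecaster concluded that the step would be clearly endothermic. From this it inferred that the transition state would be late and would resemble the product. It expected C4-C1 to be fairly short already and C4-C9 to be stretched beyond a normal single bond. C4-C1 should come out slightly shorter than C4-C9, since the migrating carbon would have nearly arrived. And the cost? The forecaster reasoned that trading one bond to a carbonyl carbon for another through a ring-like geometry would be expensive. It expected the endothermicity to add to that expense.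

Each of these claims needs its own test, and an energy needs its terms stated. Here the level is M06-2X/def2-TZVP//B3LYP-D3(BJ)/def2-SVP in the gas phase and the energies are given in electronic energy, unless something else is named; a barrier is counted from the minimum at the reactant end of the path. How far apart do the two ends of the path lie? The calculation gives a 5.2 kcal/mol reaction energy in electronic energy between the minima at the two ends of the path at M06-2X/def2-TZVP//B3LYP-D3(BJ)/def2-SVP in the gas phase. And how high is the climb between them? The path has a barrier in electronic energy above the minimum at the reactant end of the path at M06-2X/def2-TZVP//B3LYP-D3(BJ)/def2-SVP in the gas phase that comes to 97.7 kcal/mol. The blind forecast of 38.0 kcal/mol for the barrier in electronic energy above the minimum at the reactant end of the path at M06-2X/def2-TZVP//B3LYP-D3(BJ)/def2-SVP in the gas phase was 59.7 kcal/mol too low.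

The lengths come next, and each needs a reference point at its own end of the path. The bond that breaks has a C4-C9 distance of 1.54 Å at the reactant end of the path. The optimised structure of the saddle point then has a C4-C9 distance of 2.15 Å at the transition state. The forecast of 2.25 Å for C4-C9 was 0.10 Å too long, which counts as a hit. The bond that forms has a C4-C1 distance of 1.54 Å at the product end of the path. Its partial form in the same optimised structure has a C4-C1 distance of 2.20 Å at the transition state. The forecast of 2.10 Å for C4-C1 was 0.10 Å too short, which counts as a hit. Set side by side, C4-C9 at the transition state, 2.15 Å, is shorter than C4-C1, 2.20 Å.

Lengths alone leave open how far each bond has travelled, and a second measure is needed for that. In what follows, by bond order is meant the Wiberg bond order in the IAO basis, by charge the IAO charge, at B3LYP-D3(BJ)/def2-SVP. What happens to the charges on the three carbons that trade bonds? The calculation assigns a charge of -0.07 e on C1 at the reactant end of the path, then a charge of -0.24 e on C1 at the transition state. The migrating carbon shows a charge of 0.41 e on C4 at the reactant end of the path, then a charge of 0.44 e on C4 at the transition state. The carbon it departs from shows a charge of 0.13 e on C9 at the reactant end of the path, then a charge of 0.09 e on C9 at the transition state.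

How much bonding is present at the saddle point? The two partial bonds appear as C4-C1 with a bond order of 0.33 and C4-C9 with a bond order of 0.28. Along the chain of three carbons stand C9-C5 with a bond order of 1.31 and C5-C1 with a bond order of 1.26. Those values still need converting into progress. C4-C1 has made 36% of its change in bond order, and C4-C9 has made 71% of its change in bond order. At the transition state, C4-C1 is less advanced than C4-C9. On average the two forming and breaking bonds stand at 53% of their change in bond order at the transition state. The two changes stand at a synchronicity of 0.67 at the transition state. Along the path the bonds change in one stage. The blind forecast that the transition state would be late does not hold: this is a central transition state.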